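Notes to self on the cycloaddition `CC(=O)[C:4]#[N+:7][O-:5].COC(=O)O[CH:2]=[CH2:1]>>COC(=O)O[C@H:2]1[O:5][N:7]=[C:4](C(C)=O)[CH2:1]1`, starting from what the drawings show.

The first partner is `CC(=O)[C:4]#[N+:7][O-:5]`. C4 carries an acetyl group and is drawn with a triple bond to N7. N7 has a formal positive charge, and the terminal O5 has the formal negative charge. The second partner is `COC(=O)O[CH:2]=[CH2:1]`, an alkene. C1 is the unsubstituted methylene end. C2 carries one hydrogen and the oxygen of a methyl carbonate group. In the product `COC(=O)O[C@H:2]1[O:5][N:7]=[C:4](C(C)=O)[CH2:1]1` all five labelled atoms sit in one ring, and C2 has become a stereocentre with two oxygens attached.

Bond bookkeeping: C4-C1 forms and O5-C2 forms, so the carbon end of the first partner goes to the methylene end and the oxygen end goes to the carbon with the carbonate group. C4-N7 drops to a double bond. C1-C2 drops to a single bond. At the transition state the reacting atoms form a ring of five atoms.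

Open questions for the walk along the path. How high is the top? Where on the path does the transition state lie? How long are the two new bonds there? Do they change together or one after the other?

Conventions, once: the level is B3LYP-D3(BJ)/def2-SVP in the gas phase and the energies are given in electronic energy, unless something else is named; a barrier is counted from the complex of the two partners. Also, bond orders are Wiberg bond orders in the IAO basis and charges are IAO charges.

Start at the top of the profile and look at the two gaps that have to close, the carbon-carbon one and the oxygen-carbon one. In the calculation, at 24% of the stretch of the path in which the bonds change the electronic energy at B3LYP-D3(BJ)/def2-SVP in the gas phase is 11.2 kcal/mol above the complex of the two partners, with C4-C1 at 2.19 Å (bond order 0.27), O5-C2 at 2.58 Å (0.14). As for the saddle point itself, the transition state comes at 24% of the stretch of the path in which the bonds change. The climb at the level of the geometry comes out as a barrier in electronic energy above the complex of the two partners at B3LYP-D3(BJ)/def2-SVP in the gas phase that comes to 11.2 kcal/mol. Single points on the same geometries give a barrier in electronic energy above the complex of the two partners at ωB97M-V/def2-TZVP//B3LYP-D3(BJ)/def2-SVP in the gas phase that comes to 12.7 kcal/mol.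

Next thing to check is the product end. What is left to do for each of the two ring bonds there, and where does the energy stand? Computed for that stage, at 97% of the stretch of the path in which the bonds change the electronic energy at B3LYP-D3(BJ)/def2-SVP in the gas phase is 38.4 kcal/mol below the complex of the two partners, with C4-C1 at 1.51 Å (bond order 0.98), O5-C2 at 1.61 Å (0.82).

That leaves the question of sequence, which needs a marker for each bond along the whole path. For the carbon-carbon bond, C4-C1 reaches half of its change at 37% of the stretch of the path in which the bonds change. For the oxygen-carbon bond, O5-C2 reaches half of its change at 61% of that stretch. On the sequence, along the path C4-C1 changes before O5-C2.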